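As drawn, the nitrone `C/[N+:9]([O-:8])=[CH:7]/c1ccccc1Cl` has three reacting atoms in a row: C7, N9 and O8. A methyl group sits on N9, which carries the formal positive charge, and O8, bonded to N9 and to nothing else, carries the formal negative charge. C7 is joined to N9 by a double bond and bears one hydrogen and a phenyl ring. That ring has a chlorine at the ortho position, on the ring carbon next to the one attached to C7. The partner is the alkyne `C[C:5]#[CH:2]`, propyne, whose triple bond joins C2 and C5. C2 is the terminal carbon and bears one hydrogen; C5 bears a methyl group.

Two bonds form in the reaction. C7-C2 forms between the carbon end of the nitrone and the terminal carbon of the alkyne, and O8-C5 forms between the oxygen end and the methyl-bearing carbon. In the same step, C7-N9 drops to a single bond and C2-C5 drops to a double bond.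

The product `C[N:9]1[O:8][C:5](C)=[CH:2][C@H:7]1c1ccccc1Cl` is a neutral five-membered ring that runs N9, O8, C5, C2, C7 and back to N9. Every group drawn on the starting molecules is still in place. The methyl group on N9 now sits on the ring nitrogen, and the alkyne's methyl group sits on C5, so the two methyl groups stand on the ring atoms on either side of O8. C2 keeps its hydrogen and lies between C5 and C7. C7 is now a stereocentre, drawn with one defined configuration; it bears its hydrogen and the chlorinated phenyl ring, and its ring neighbours are N9 and C2.

34 reactions that we have computed ourselves make up a card of this reaction's class: each, as drawn, a 1,3-dipolar cycloaddition of a nitrone to an alkyne, each with a path that joins its two ends; all of them are computed here along the path that bonds the substituted carbon of the alkyne to the oxygen end of the dipole, and vary in the group on the nitrone's carbon and in the group on the triple bond. The level is ωB97M-V/def2-TZVP//B3LYP-D3(BJ)/def2-SVP in the gas phase, the energies are electronic, and a barrier counts from the separated molecules. The card's median barrier is 10.7 kcal/mol, and eight of ten of its barriers lie between 8.3 kcal/mol and 14.9 kcal/mol. How far such an estimate carries, the members show: left out in turn and given the median of the others, they are missed by 1.8 kcal/mol on the mean; for 65% of them the estimate lies within two kcal/mol. For this reaction the estimate, the median of the other members, is 10.7 kcal/mol. The calculation gives a barrier of 14.5 kcal/mol. This barrier lies inside the span in which eight of ten of the card's barriers lie. The estimate is 3.8 kcal/mol too low; this miss is larger than the card's mean error, 1.8 kcal/mol. At the saddle point, C7-C2: between 2.05 Å and 2.23 Å in eight of ten of the card's reactions, 2.17 Å by the card's estimate, 2.16 Å in the calculation; O8-C5: between 2.03 Å and 2.27 Å in eight of ten of the card's reactions, 2.11 Å by the card's estimate, 2.12 Å in the calculation. As judged by how far its bonds have changed, the saddle point is early.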